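`CC(=O)OC[C@:5]1(C(F)(F)F)[CH2:2][C:1](=O)[O:3]1`

A: Read the structures as drawn. Both reactants are four-membered lactones. C5 carries a trifluoromethyl group and a second group: an acetoxymethyl arm in `CC(=O)OC[C@:5]1(C(F)(F)F)[CH2:2][C:1](=O)[O:3]1`, a 2-pyridyl ring in `O=C1C[C@@](c2ccccn2)(C(F)(F)F)O1`.

B: Where does that group stand relative to the bonds that change?

A: On a reacting atom. C2-C5 breaks and O3-C1 breaks. C2-C1 rises to a double bond in the ketene that leaves, and C5-O3 rises to a double bond in the ketone. Drawn with labels, the acetoxymethyl member goes as `CC(=O)OC[C@:5]1(C(F)(F)F)[CH2:2][C:1](=O)[O:3]1>>CC(=O)OC[C:5](C(F)(F)F)=[O:3].O=[C:1]=[CH2:2]`.

B: Two ring bonds break, then. What would one expect of the varied group, looking at the structures alone?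

A: The forecaster reasoned that C5 would acquire partial positive character as C2-C5 stretched. The forecaster expected the 2-pyridyl ring to spread that charge through its pi system and to conjugate with the forming carbonyl. It argued that the acetoxymethyl arm would offer no pi conjugation to C5. The forecaster concluded that the 2-pyridyl member would have the lower barrier, and it judged how wide the gap would be. Unless something else is named, an energy here is an electronic energy at ωB97M-V/def2-TZVP on geometries from B3LYP-D3(BJ)/def2-SVP in the gas phase, and a barrier is counted from the reactant at its lowest located minimum. The blind forecast that the 2-pyridyl member would have the lower barrier does not hold: the barrier in electronic energy above the reactant at its lowest located minimum at ωB97M-V/def2-TZVP//B3LYP-D3(BJ)/def2-SVP in the gas phase for the acetoxymethyl member, 54.3 kcal/mol, is lower than that for the 2-pyridyl member, 59.4 kcal/mol. As for the size of the gap, the blind forecast of 3.0 kcal/mol for the gap by which the 2-pyridyl member would lie below the other, both barriers taken in electronic energy above the reactant at its lowest located minimum at ωB97M-V/def2-TZVP//B3LYP-D3(BJ)/def2-SVP in the gas phase, came out 8.1 kcal/mol too large.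

B: Put as one figure, from one member to the other?

A: The barrier in electronic energy above the reactant at its lowest located minimum at ωB97M-V/def2-TZVP//B3LYP-D3(BJ)/def2-SVP in the gas phase of the 2-pyridyl member lies 5.1 kcal/mol above that of the acetoxymethyl member.

B: And at the level of the geometries themselves?

A: The barrier in electronic energy above the reactant at its lowest located minimum at B3LYP-D3(BJ)/def2-SVP in the gas phase for the acetoxymethyl member, 54.5 kcal/mol, and that for the 2-pyridyl member, 54.8 kcal/mol, are about the same.

B: Now the transition states. Take the two breaking bonds, beginning with C2-C5, the bond on the changed atom. How far has each come?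

A: The charges are IAO charges and the bond orders are of Wiberg's kind, in the IAO basis, at B3LYP-D3(BJ)/def2-SVP. At the transition state of the acetoxymethyl member, O3-C1 is further along than C2-C5. O3-C1 and C2-C5 are about equally far along at the transition state of the 2-pyridyl member.

B: How evenly do the two change?

A: The synchronicity at the transition state of the 2-pyridyl member, 0.97, is larger than that at the transition state of the acetoxymethyl member, 0.68.

B: And the mean progress of those bonds, with the charges on C2 and C5?

A: The two members are about the same in the mean share of their change in bond order that the two breaking bonds have made, the charge on C2 and the charge on C5, all at the transition state. The transition state is late in both members.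

B: Where does the step end?

A: Both members end at ketene and a trifluoromethyl ketone. The reaction energy in electronic energy between the separate, relaxed molecules of the two sides at ωB97M-V/def2-TZVP//B3LYP-D3(BJ)/def2-SVP in the gas phase for the acetoxymethyl member, 36.0 kcal/mol, is higher than that for the 2-pyridyl member, 34.5 kcal/mol.

B: That leaves O3 and C1, the two ends of the other breaking bond. What charges do they carry?

A: The charge on O3 at the transition state of the 2-pyridyl member, -0.47 e, is more positive than that at the transition state of the acetoxymethyl member, -0.60 e, and the charge on C1 at the transition state of the acetoxymethyl member, 0.57 e, is more positive than that at the transition state of the 2-pyridyl member, 0.49 e.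

B: Does the charge on O3 at the transition state go along with the barrier here?

A: In this pair the lower barrier in electronic energy above the reactant at its lowest located minimum at ωB97M-V/def2-TZVP//B3LYP-D3(BJ)/def2-SVP in the gas phase goes with the more negative charge on O3 at the transition state.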